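Question: for the step `CO[C:7]1=[C:6](C2CCC2)[CH2:3][O:8][C:4](=O)[CH2:9]1>>CO[C:7]([C:6](C1CCC1)=[CH2:3])=[CH2:9].O=[C:4]=[O:8]`, which bonds change, what becomes of the ring, and how high is the barrier?

C9-C4 breaks and C3-O8 breaks. C9-C7 rises to a double bond, C6-C3 rises to a double bond, O8-C4 rises to a double bond, and C7-C6 drops to a single bond. No bond forms between atoms that were apart in the reactant.

These changes can be read off the ring of the reactant, the six-membered lactone `CO[C:7]1=[C:6](C2CCC2)[CH2:3][O:8][C:4](=O)[CH2:9]1`. Walk round it from the carbonyl carbon. C4 carries the exocyclic carbonyl oxygen and is bonded to the ring oxygen O8 and to the methylene carbon C9. O8 is bonded to a second methylene carbon, C3, and C3 is bonded to C6. C6 carries the cyclobutyl group and is double-bonded to C7. C7 carries the methoxy group and is bonded to C9, which completes the ring of six atoms.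

Each of the two bonds that break lies one bond away from the ring double bond, on the two sides of it. Cutting both divides the ring into two fragments. One is the chain of four carbons C9, C7, C6 and C3. With its double bonds moved outward, this chain is the diene `[CH2:9]=[C:7](OC)[C:6](=[CH2:3])C1CCC1`, with methylene ends at C9 and C3, the methoxy group on C7 and the cyclobutyl group on C6. The other fragment holds C4, O8 and the carbonyl oxygen, and it leaves as carbon dioxide, `O=C=O`. One molecule becomes two, and the methoxy and cyclobutyl groups pass through the step as drawn.

Each number in a solvent rests on single points at the gas-phase geometries, in electronic energy at B3LYP-D3(BJ)/def2-SVP, and is set against the gas phase; the barrier is counted from the minimum at the reactant end of the path; up to 0.5 kcal/mol counts as about the same.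

In the calculation, the path from the lactone to the diene and carbon dioxide has a barrier of 28.9 kcal/mol in the gas phase.

In acetonitrile the conductor-like model lowers the barrier by 4.4 kcal/mol and SMD lowers it by 3.1 kcal/mol.

In toluene the conductor-like model lowers the barrier by 2.3 kcal/mol and SMD lowers it by 1.2 kcal/mol.

In the conductor-like model the barrier comes out 2.1 kcal/mol lower in acetonitrile than in toluene.

By charge is meant the IAO charge.

The labelled atoms are the six ring atoms C3, C4, C6, C7, C9 and O8 as drawn: at them C9-C4 and C3-O8 break, C9-C7, C6-C3 and O8-C4 rise to double bonds, and C7-C6 drops to a single bond.

The labelled atoms bear 0.31 e more charge, whatever its sign, at the transition state than at the reactant end of the path.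

Of every 100 steps computed alike whose labelled atoms bear over 0.10 e more charge, signs aside, at the transition state, acetonitrile in the conductor-like model lowers the barrier in 64, leaves it about the same in 20 and raises it in 16: this step is one of the 64 with the lower barrier; in SMD acetonitrile lowers this step's barrier.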